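The reactant `C/[C:3](=[CH:9]\N)[O:1][CH:2]=O` is an enol ester. O1 links the formyl carbon C2, which also bears a doubly bonded oxygen and a hydrogen, to the alkene carbon C3. C3 carries a methyl group and is doubly bonded to C9, and C9 bears an amino group and a hydrogen. In the product `C[C:3](=[O:1])[CH:9](N)[CH:2]=O` the formyl group sits on C9, next to the amino group, and C3 is a ketone carbon. The drawn structures fix the bookkeeping. C2-C9 forms and C2-O1 breaks. C3-O1 rises to a double bond and C3-C9 drops to a single bond. The labelled equation is `C/[C:3]([O:1][CH:2]=O)=[CH:9]\N>>C[C:3](=[O:1])[CH:9](N)[CH:2]=O`. The reacting atoms O1, C2, C9 and C3 form a ring of four atoms at the transition state.

From the structures alone, the forecaster reasoned that the amino group would push electron density onto C9 and make it a good nucleophile, which is a mistake: the amino group of an enamine makes the far carbon, here C3, nucleophilic. The forecaster thought that the flat formyl carbon C2 would be an electrophile open to attack. It reasoned that C9 would swing toward C2 while the link to O1 was still largely intact, so that C2 would become roughly tetrahedral. The forecaster expected the release of O1 to come only afterwards, which should give a profile in two stages over one saddle. The forecaster argued that the four-membered arrangement would cost much energy, but that the supposed push of the amino group onto C9 should reduce the cost. The forecaster pictured the heavy-atom framework at the saddle as midway between the two end geometries, so the transition state should be central.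

Two conventions come before any number. On the energies, what follows is electronic energy at B3LYP-D3(BJ)/def2-SVP in the gas phase wherever nothing else is named, with each barrier counted from the minimum at the reactant end of the path. On the bonding measures, bond orders are Wiberg bond orders in the IAO basis and charges are IAO charges.

The path is followed from the reactant end, and the things to look at are the gap between C2 and C9 and the link from C2 to O1. Where the stretch opens, at 1% of the stretch of the path in which the bonds change the electronic energy at B3LYP-D3(BJ)/def2-SVP in the gas phase is 19.9 kcal/mol above the minimum at the reactant end of the path, with C2-C9 at 2.56 Å (bond order 0.03), C2-O1 at 1.38 Å (1.00). The next thing to look at is the top of the profile. There the calculation finds a barrier of 50.9 kcal/mol in electronic energy above the minimum at the reactant end of the path at B3LYP-D3(BJ)/def2-SVP in the gas phase. A single-point energy on the same geometry yields a barrier of 51.1 kcal/mol in electronic energy above the minimum at the reactant end of the path at ωB97M-V/def2-TZVP//B3LYP-D3(BJ)/def2-SVP in the gas phase. As to the height, the blind forecast of 31.0 kcal/mol for the barrier in electronic energy above the minimum at the reactant end of the path at B3LYP-D3(BJ)/def2-SVP in the gas phase came out 19.9 kcal/mol too low.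

Where along the stretch does this summit lie? The transition state lies at 49% of the stretch of the path in which the bonds change. The blind forecast that the transition state would be central holds: judged by how far the bond changes have come, the transition state is central.

How do the two bonds at C2 share the stretch? For the new bond, C2-C9 reaches half of its change at 53% of the stretch of the path in which the bonds change; for the old one, C2-O1 reaches half of its change at 47% of that stretch. On the sequence of these two, the blind forecast that C2-C9 would change before C2-O1 along the path has the numbers leaning against it: they put C2-O1 ahead, though not by enough on every measure for a firm call. The profile itself: the forecast that the path would run in two stages does not hold: the path has a single stage.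

What remains is the product end, where the same two distances are read again: at 99% of the stretch of the path in which the bonds change the electronic energy at B3LYP-D3(BJ)/def2-SVP in the gas phase is 14.2 kcal/mol above the minimum at the reactant end of the path, with C2-C9 at 1.60 Å (bond order 0.88), C2-O1 at 2.36 Å (0.05).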